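`COC(=O)[C:4]1=[C:6](OC(C)C)[CH2:7][S:3](=O)(=O)[CH2:5]1`

We have two bonds to break, C7-S3 and C5-S3, and S3 leaves carrying both of its oxygens. Let us put the step on the board: `COC(=O)[C:4]1=[C:6](OC(C)C)[CH2:7][S:3](=O)(=O)[CH2:5]1>>COC(=O)[C:4]([C:6](OC(C)C)=[CH2:7])=[CH2:5].O=[S:3]=O`. The step drawn here, read from left to right, is a cheletropic loss of sulfur dioxide from a 3-sulfolene to a diene.

Now we read the structures. C4, C6, C7, S3 and C5 make a ring of five atoms, with the ester group on C4 and the isopropoxy group on C6. In the ring as drawn, C4 and C6 share the double bond. On the right-hand side, C7-C6 rises to a double bond, C4-C5 rises to a double bond, and C6-C4 drops to a single bond.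

We take the saddle point and the minima on both sides as optimised at B3LYP-D3(BJ)/def2-SVP, and every other level is a single point on those geometries. How high does the saddle point stand above the reactant? How much does that height depend on the level we ask? And what separates the two sides of the reaction at each level?

Unless something else is named, an energy here is an electronic energy at B3LYP-D3(BJ)/def2-SVP in the gas phase, and a barrier is counted from the reactant at its lowest located minimum.

We begin with the dispersion term: at B3LYP-D3(BJ)/def2-SVP, in electronic energy, the D3(BJ) dispersion term moves the barrier, counted from the reactant at its lowest located minimum, by 0.3 kcal/mol, which counts as about the same. Now we turn to the other levels, one at a time. Set against B3LYP-D3(BJ)/def2-SVP, M06-2X/def2-TZVP//B3LYP-D3(BJ)/def2-SVP raises the barrier, counted from the reactant at its lowest located minimum, by 11.5 kcal/mol, both in electronic energy in the gas phase. Next on the board, set against B3LYP-D3(BJ)/def2-SVP, ωB97M-V/def2-TZVP//B3LYP-D3(BJ)/def2-SVP raises the barrier, counted from the reactant at its lowest located minimum, by 13.3 kcal/mol, both in electronic energy in the gas phase. Third comes the level with the other basis set, and set against B3LYP-D3(BJ)/def2-SVP, ωB97X-D/6-311+G(d,p)//B3LYP-D3(BJ)/def2-SVP raises the barrier, counted from the reactant at its lowest located minimum, by 8.9 kcal/mol, both in electronic energy in the gas phase.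

Now for the heights themselves. On the geometries optimised at B3LYP-D3(BJ)/def2-SVP, the saddle point's and those of the minima on both sides, the barrier in electronic energy above the reactant at its lowest located minimum in the gas phase comes to 20.2 kcal/mol at B3LYP-D3(BJ)/def2-SVP, 20.0 kcal/mol at B3LYP/def2-SVP, 31.8 kcal/mol at M06-2X/def2-TZVP, 33.5 kcal/mol at ωB97M-V/def2-TZVP and 29.2 kcal/mol at ωB97X-D/6-311+G(d,p).

That leaves the two ends of the path, with `COC(=O)C1=C(OC(C)C)CS(=O)(=O)C1` on one side and the diene `C=C(OC(C)C)C(=C)C(=O)OC` and `O=S=O` on the other. For this pair of sides we note a reaction energy of 9.9 kcal/mol in electronic energy between the separate, relaxed molecules of the two sides at B3LYP-D3(BJ)/def2-SVP in the gas phase and a reaction energy of 2.0 kcal/mol in electronic energy between the separate, relaxed molecules of the two sides at B3LYP/def2-SVP//B3LYP-D3(BJ)/def2-SVP in the gas phase. Beside these we write a reaction energy of 17.0 kcal/mol in electronic energy between the separate, relaxed molecules of the two sides at M06-2X/def2-TZVP//B3LYP-D3(BJ)/def2-SVP in the gas phase. The next entry on the board is a reaction energy of 18.5 kcal/mol in electronic energy between the separate, relaxed molecules of the two sides at ωB97M-V/def2-TZVP//B3LYP-D3(BJ)/def2-SVP in the gas phase. We close the column with a reaction energy of 13.9 kcal/mol in electronic energy between the separate, relaxed molecules of the two sides at ωB97X-D/6-311+G(d,p)//B3LYP-D3(BJ)/def2-SVP in the gas phase.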